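`C/C=[C:7](O)\[C:8]([OH:1])=[CH:6]/N`

Make C7-C6, break C8-C7: that is the job in `C/C=[C:7](O)\[C:8]([OH:1])=[CH:6]/N>>[H]/[O+:1]=[C-:8]/[CH:6](N)/[C:7](O)=C\C`. The bonds that change in this step: a carbon-carbon bond forms, a carbon-carbon bond breaks, a carbon-oxygen single bond becomes a double bond and a carbon-carbon double bond becomes a single bond; the members of its class, steps that start from one molecule, drawn from a public data set and recomputed here, share this pattern. The sorting looks at the changing bonds and at which of them share an atom, at nothing beyond in the molecule; the members hold up to 10 non-hydrogen atoms.

Note to self, the reactant first. It is an open chain of five carbons, running methyl, methine, C7, C8, C6, with no ring anywhere in the drawing. The methine carbon is double-bonded to C7, which also carries a hydroxy group. C8 has three neighbours: C7 through a single bond, O1 of its own hydroxy group, and C6 through a double bond. C6 is the chain end and bears one hydrogen and an amino group.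

Now the changes. C7 swaps partners: C8-C7 breaks and C7-C6 forms, the new bond. At the saddle point C6, C7 and C8 form a three-membered ring, with O1 lying outside it. C8-C6 drops to a single bond and C8-O1 rises to a double bond. In the product C6 is the branch point, a carbon with four different attachments: its hydrogen, the amino group, C7 and C8. C8 is left as a chain end with two neighbours, C6 and O1, and it is drawn with a formal minus charge. O1 bears a hydrogen and is drawn with a formal plus charge.

Measured from the minimum at the reactant end of the path, the two barriers share one level, B3LYP-D3(BJ)/def2-SVP, which also gave geometries and harmonic frequencies; the gas counts as ideal, 1 atm, 298.15 K; in this class one molecule passes through the saddle point. Zero-point energy, thermal enthalpy and entropy all change on the way up; the first two changes, and minus the temperature times the third, make the electronic barrier a free energy of activation. This step's barrier is 59.8 kcal/mol in electronic energy and 58.7 kcal/mol in free energy: a correction of -1.1 kcal/mol. 65 of this class's steps give a median correction of -1.3 kcal/mol; their middle four fifths span -2.2 kcal/mol to -0.6 kcal/mol; the step told here lies inside that range. The rule to carry over: electronic barrier less 1.3 kcal/mol gives the barrier in free energy, within 0.9 kcal/mol for at least four in five counted steps. Checked on this step itself: 58.5 kcal/mol from the rule, 58.7 kcal/mol from the calculation, a distance of 0.2 kcal/mol, inside the margin.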